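Question: by what path does the reaction `CC(C)Cc1ccc[c:2](-[c:5]2[n:4][o:9][c:6](=O)[o:8]2)c1>>CC(C)Cc1ccc[c:2]([N:4]=[C:5]=[O:8])c1.O=[C:6]=[O:9]` run, in what sequence do its bonds change, and where on that path does the transition state lie?

Start with the groups as drawn. C2 is the carbon of the benzene ring that is joined to C5, and an isobutyl group stands meta to C2 on that ring. C5 belongs to a five-membered ring made up of C5, N4, O9, C6 and O8. Its neighbours in that ring are N4 and O8, so C5 carries the aryl group, one nitrogen and one oxygen. N4 has C5 and O9 as its two neighbours, and the ring therefore holds a nitrogen-oxygen bond. C6 stands between O9 and O8 and also carries a carbonyl oxygen outside the ring.

Now follow the labels to the right-hand side. The products are `CC(C)Cc1ccc[c:2]([N:4]=[C:5]=[O:8])c1` and `O=[C:6]=[O:9]`. In the first of these, N4 stands between C2 and C5, and C5 carries O8. The second holds C6, O9 and the carbonyl oxygen. One bond forms, C2-N4, and three break: C2-C5, N4-O9 and C6-O8. C5-O8 and O9-C6 each rise to a double bond. The aryl group has thus moved from C5 to N4, and the ring has come apart into two molecules.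

The step drawn here, read from left to right, is a loss of carbon dioxide from a dioxazolone to an isocyanate (the Lossen type).

The forecaster reasoned that N4-O9 was the weakest link of the ring and would lengthen first. It expected the carbonate-type C6-O8 to give way only once the nitrogen-oxygen bond had opened. The forecaster pictured a path in two stages: one transition state for nitrogen-oxygen cleavage and aryl migration, then a release of carbon dioxide. The forecaster judged that the transition state would be central. It reasoned that N4-O9 would be largely broken there while the shift of the aryl group would be midway. It thought that C6-O8 would be scarcely touched at that point. The forecaster reasoned that this kind of ring fragmentation would need heating. It thought that the large energy release from forming carbon dioxide would keep the barrier from being higher.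

Now to the calculation, and first to its terms. Throughout, energies are given in electronic energy at B3LYP-D3(BJ)/def2-SVP in the gas phase, unless something else is named, and a barrier is counted from the minimum at the reactant end of the path. For the bonds, the charges are IAO charges and the bond orders are of Wiberg's kind, in the IAO basis.

The four bonds to watch along the path are C2-N4, C2-C5, N4-O9 and C6-O8. The opening view of them comes from a point at the very start of the stretch. 1% into the stretch of the path in which the bonds change, the electronic energy at B3LYP-D3(BJ)/def2-SVP in the gas phase stands at 10.2 kcal/mol above the minimum at the reactant end of the path; C2-N4 is 2.40 Å long (bond order 0.01), C2-C5 is 1.50 Å long (0.99), N4-O9 is 1.46 Å long (0.95), C6-O8 is 1.48 Å long (0.87).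

Where does the transition state lie? The transition state comes at 35% of the stretch of the path in which the bonds change.

How high is that point? The climb to it comes out as a barrier in electronic energy above the minimum at the reactant end of the path at B3LYP-D3(BJ)/def2-SVP in the gas phase that comes to 42.0 kcal/mol. Beside it stands a barrier in electronic energy above the minimum at the reactant end of the path at ωB97M-V/def2-TZVP//B3LYP-D3(BJ)/def2-SVP in the gas phase that comes to 44.9 kcal/mol. The blind forecast of 32.0 kcal/mol for the barrier in electronic energy above the minimum at the reactant end of the path at B3LYP-D3(BJ)/def2-SVP in the gas phase was 10.0 kcal/mol too low.

How far has each bond come at the saddle point? N4-O9 is further along than C2-N4 at the transition state, and at the transition state, C6-O8 is further along than C2-N4. C6-O8, which the forecaster thought would be scarcely touched there, has thus come further than forecast. C2-C5 and C2-N4 are about equally far along at the transition state. The blind forecast that the transition state would be central holds: judged by how far the bond changes have come, the transition state is central.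

Do the bonds change together or one after the other? Along the path C2-N4 lags behind N4-O9, and along the path C6-O8 changes before C2-N4. In the same way, along the path C2-C5 lags behind N4-O9, and along the path C2-C5 lags behind C6-O8. On the sequence inside the ring: the blind forecast that N4-O9 would change before C6-O8 along the path stays open: the calculation does not settle it. The forecast that the path would run in two stages does not hold: the path has a single stage.

The next place to look is the far side of the saddle point, at the same four bonds and at the energy that goes with them. 49% into the stretch of the path in which the bonds change, the electronic energy at B3LYP-D3(BJ)/def2-SVP in the gas phase stands at 35.6 kcal/mol above the minimum at the reactant end of the path; C2-N4 is 1.96 Å long (bond order 0.39), C2-C5 is 1.58 Å long (0.69), N4-O9 is 2.18 Å long (0.10), C6-O8 is 2.27 Å long (0.09). At 49% of that stretch the path is not yet at its end: the energy there lies 81.2 kcal/mol above the minimum at the product end of the path. The calculation gives a -45.6 kcal/mol reaction energy in electronic energy between the minima at the two ends of the path at B3LYP-D3(BJ)/def2-SVP in the gas phase.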